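What does it cost to make these two molecules react? The drawing to work from is `CC(=O)[C:8](C(C)=O)=[S+:5][O-:6].FC(F)(F)[C:3]#[CH:7]>>CC(=O)[C:8]1(C(C)=O)[S:5][O:6][C:3](C(F)(F)F)=[CH:7]1`. The step drawn here, read from left to right, is a 1,3-dipolar cycloaddition of a sulfine (a thiocarbonyl oxide) to an alkyne. Partner A is `CC(=O)[C:8](=[S+:5][O-:6])C(C)=O`, which bears S5, O6 and C8, and partner B is `[CH:7]#[C:3]C(F)(F)F`, which bears C3 and C7.

Start with what sits where. C8 carries two acetyl groups and a double bond to S5. S5 bears the positive formal charge, and O6, bonded to it, bears the negative one. In partner B, C3 carries the trifluoromethyl group and C7 carries the hydrogen of the alkyne end. Two bonds form, C8-C7 and O6-C3, and these close a ring of five atoms: C8, S5, O6, C3 and C7. In the same step C8-S5 drops to a single bond, the triple bond C7-C3 becomes a double bond, and the formal charges on S5 and O6 are gone from the drawing. Both acetyl groups stay on C8, now a ring carbon with four single bonds. The trifluoromethyl group stays on C3, now a ring carbon bonded to O6.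

That leaves some open questions. Does anything sit between the two ends of the path? How far apart are the reacting atoms at the transition state, and how far has each new bond come? What does each partner pay to get into shape?

The path has a single stage, and its saddle point has a single imaginary frequency of 423i cm-1. The reacting atoms there stand at 2.28 Å for C8-C7 and 2.05 Å for O6-C3 at the transition state. For comparison, the finished ring has C8-C7 at 1.51 Å at the product end of the path and O6-C3 at 1.35 Å.

To see how far the bonding has moved, note that charges are IAO charges and bond orders are Wiberg bond orders in the IAO basis, at B3LYP-D3(BJ)/def2-SVP. The bond order of C8-C7 at the transition state, 0.30, and that of O6-C3, 0.32, are about the same. The bonds of the starting framework show a bond order of 1.29 for C8-S5 at the transition state, a bond order of 2.46 for C7-C3 and a bond order of 1.18 for S5-O6. The two forming bonds have made 30% of their change in bond order on average, and the transition state is early.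

Which pairing of filled and empty orbitals lies closer in energy? On that count, the gap from the HOMO of partner A to the LUMO of partner B at B3LYP-D3(BJ)/def2-SVP, 7.1 eV, is larger than the gap from the HOMO of partner B to the LUMO of partner A at B3LYP-D3(BJ)/def2-SVP, 5.0 eV.

Now the energies, where the level is ωB97M-V/def2-TZVP//B3LYP-D3(BJ)/def2-SVP in the gas phase, the energies are given in electronic energy and a barrier is counted from the complex of the two partners, unless something else is named. Bending comes first: the electronic distortion energy of partner A at B3LYP-D3(BJ)/def2-SVP in the gas phase, 12.8 kcal/mol, is larger than that of partner B, 10.0 kcal/mol. Against that cost stands an electronic interaction energy of -12.0 kcal/mol between the two distorted partners at the transition state at B3LYP-D3(BJ)/def2-SVP in the gas phase.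

For the whole climb, the calculation gives a barrier of 24.9 kcal/mol at ωB97M-V/def2-TZVP//B3LYP-D3(BJ)/def2-SVP in the gas phase, in electronic energy, above the complex of the two partners. The step ends with a reaction energy of -51.5 kcal/mol at ωB97M-V/def2-TZVP//B3LYP-D3(BJ)/def2-SVP in the gas phase, in electronic energy, between the minima at the two ends of the path.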